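Start at the reactant end of the path, with the reaction as drawn: `N#Cc1cccc([N:9]=[N+:1]=[N-:4])c1.FC(F)C[C:2]#[CH:6]>>N#Cc1cccc(-[n:9]2[n:1][n:4][cH:6][c:2]2CC(F)F)c1`. The step drawn here, read from left to right, is a 1,3-dipolar cycloaddition of an azide to an alkyne.

As a synthetic chemist, I read the drawing atom by atom. On the left stands an aryl azide, `N#Cc1cccc([N:9]=[N+:1]=[N-:4])c1`: a benzene ring with a cyano group and, meta to it, the azide. The azide is a chain of three nitrogens. N9 is the one on the ring, N1 is the middle one with the formal plus charge, and N4 is the end one with the formal minus charge. Its partner is `[CH:6]#[C:2]CC(F)F`, a terminal alkyne. C6 is the end carbon and carries the hydrogen. C2 is the inner alkyne carbon, and it carries a methylene group joined to a carbon with two fluorines.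

Now the right-hand side. A five-membered ring has appeared, made of N9, N1, N4, C6 and C2. Two bonds form to close it, N9-C2 and N4-C6. C2-C6, a triple bond on the left, is a ring bond on the right. The aryl ring stays on N9, the fluorinated chain stays on C2 and the hydrogen stays on C6, so the aryl ring and the chain end up on neighbouring ring atoms. The cyano group comes through unchanged.

The drawing tells me which atoms join. The height of the climb and the place of its top have to come from the calculation. One note on the numbers: what follows is electronic energy at B3LYP-D3(BJ)/def2-SVP in the gas phase, with each barrier counted from the complex of the two partners, wherever nothing else is named. Likewise, charges are IAO charges and bond orders are Wiberg bond orders in the IAO basis.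

The atoms to watch are N9 with C2 and N4 with C6. Once 24% of the stretch of the path in which the bonds change lies behind, the electronic energy at B3LYP-D3(BJ)/def2-SVP in the gas phase has come to 20.6 kcal/mol above the complex of the two partners; N9-C2 measures 2.32 Å (bond order 0.20), N4-C6 measures 2.15 Å (0.27).

Where does the transition state lie? The transition state is reached at 29% of the stretch of the path in which the bonds change.

How high does it stand? The calculation has a barrier of 21.0 kcal/mol in electronic energy above the complex of the two partners at B3LYP-D3(BJ)/def2-SVP in the gas phase. Right beside it belongs the second level, with a barrier of 25.3 kcal/mol in electronic energy above the complex of the two partners at ωB97M-V/def2-TZVP//B3LYP-D3(BJ)/def2-SVP in the gas phase.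

Is this transition state early or late? Early or late is judged here by the bond orders: on average the two forming bonds have come 23% of their way at the transition state (early under 40%, late over 60%), which makes it early; the place on the way, in per cent of the stretch, is a second measure. Along the path the bonds change in one stage.

Then look at N9-C2 and N4-C6 once more. Once 74% of the stretch of the path in which the bonds change lies behind, the electronic energy at B3LYP-D3(BJ)/def2-SVP in the gas phase has come to 17.1 kcal/mol below the complex of the two partners; N9-C2 measures 1.81 Å (bond order 0.83), N4-C6 measures 1.51 Å (1.08). The path goes on beyond the point at 74% of that stretch: the energy there is still 45.3 kcal/mol above the minimum at the product end of the path. The step shows a -62.4 kcal/mol reaction energy in electronic energy between the minima at the two ends of the path at B3LYP-D3(BJ)/def2-SVP in the gas phase.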